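Looking at `C[C:2](/[CH:9]=[N:7]/c1ccc(-c2ccoc2)cc1)=[N+:8]=[N-:5]>>C[c:2]1[cH:9][n:7](-c2ccc(-c3ccoc3)cc2)[n:5][n:8]1`, the forecaster thought that an open diazo chain would close on itself into a ring.

As drawn, from left to right, this step is a ring closure of an alpha-diazoimine to a 1,2,3-triazole.

Read the drawing atom by atom. C2 carries a methyl group and is bonded to C9 on one side and to N8 on the other. N8 is the middle nitrogen of the diazo group, and N5 is its end nitrogen. C9 is a CH joined by a double bond to N7, and N7 bears a benzene ring with a furan ring at the para position. One bond is drawn as new, N7-N5, and none is drawn as broken. The product has a five-membered ring of three nitrogens and two carbons, with the methyl group on a ring carbon and the aryl group on a ring nitrogen. The drawn ring also asks for a shift of the double bonds: C9-C2 gains double-bond character, and N7-C9 and C2-N8 each drop to a single bond.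

The forecaster reasoned that the step should run strongly downhill. It thought that a new ring and a strong nitrogen-nitrogen bond would be bought by giving up a weakly bound diazo unit. The forecaster pictured the lone pair of N7 aligned toward N5. The forecaster judged that the aryl group might raise the barrier marginally by drawing on that lone pair. The forecaster concluded that so favourable a closure should keep the barrier down. The forecaster expected an early transition state, and it expected the forming N7-N5 bond to remain well beyond its product length there.

Now the calculation. The path has a single stage.

Take the new bond. The optimised structure has N7-N5 at 2.30 Å at the transition state. The forecast of 2.05 Å for N7-N5 was 0.25 Å too short. The finished ring has N7-N5 at 1.35 Å at the product end of the path.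

By bond order is meant the Wiberg bond order in the IAO basis, by charge the IAO charge, at B3LYP-D3(BJ)/def2-SVP. Along the chain, the saddle point shows a bond order of 1.23 for C9-C2 at the transition state, a bond order of 1.63 for N7-C9 and a bond order of 2.23 for N8-N5. The forming bond itself has a bond order of 0.29 for N7-N5. N7-N5 has made 19% of its change in bond order. As to the position of the transition state along the path, the blind forecast that the transition state would be early holds: the saddle point is early.

The two nitrogens that join come next. The calculation has N7 with a charge of -0.30 e at the reactant end of the path, then N7 with a charge of -0.26 e at the transition state. The diazo end has N5 with a charge of -0.08 e at the reactant end of the path, then N5 with a charge of -0.04 e at the transition state.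

Then the energy of the step. Unless something else is named, an energy here is an electronic energy at ωB97M-V/def2-TZVP on geometries from B3LYP-D3(BJ)/def2-SVP in the gas phase, and a barrier is counted from the minimum at the reactant end of the path. The closure comes with a -26.2 kcal/mol reaction energy in electronic energy between the minima at the two ends of the path at ωB97M-V/def2-TZVP//B3LYP-D3(BJ)/def2-SVP in the gas phase.

How much does the surrounding medium move the climb? Going from the gas phase to the SMD (solvation model based on density) continuum model of acetonitrile at B3LYP-D3(BJ)/def2-SVP, in electronic energy, moves the barrier, counted from the minimum at the reactant end of the path, by 0.2 kcal/mol, which counts as about the same. Going from the gas phase to the SMD (solvation model based on density) continuum model of toluene at B3LYP-D3(BJ)/def2-SVP, in electronic energy, moves the barrier, counted from the minimum at the reactant end of the path, by 0.2 kcal/mol, which counts as about the same.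

Now the height of the climb itself. With the saddle point and the minima on both sides kept as optimised at B3LYP-D3(BJ)/def2-SVP, the barrier in electronic energy above the minimum at the reactant end of the path in the gas phase comes to 6.6 kcal/mol at B3LYP-D3(BJ)/def2-SVP, 10.6 kcal/mol at M06-2X/6-311+G(d,p), 9.0 kcal/mol at ωB97X-D/6-311+G(d,p), 9.5 kcal/mol at ωB97X-D/def2-TZVP and 8.9 kcal/mol at ωB97M-V/def2-TZVP. The blind forecast of 13.0 kcal/mol for the barrier in electronic energy above the minimum at the reactant end of the path at ωB97M-V/def2-TZVP//B3LYP-D3(BJ)/def2-SVP in the gas phase was 4.1 kcal/mol too high.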